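In `C/[N:6]=[C:8](\C)[O:1][c:9]1ccccc1C(F)(F)F>>C[N:6]([C:8](C)=[O:1])[c:9]1ccccc1C(F)(F)F`, the bond C9-N6 has to be made and the bond C9-O1 has to be broken. The step drawn here, read from left to right, is a Chapman rearrangement. The molecule on the left is an aryl imidate, and both sides of the step are neutral as drawn. Its central carbon, C8, carries a methyl group, a double bond to N6 and a single bond to O1. N6 bears a methyl group of its own as its second partner. O1 bridges C8 and C9, and C9 is a member of a six-membered benzene ring. The ring carbon next to C9 bears a trifluoromethyl group, which stands ortho to the oxygen on the left and ortho to the nitrogen on the right. The molecule on the right is an isomer of the first: an amide in which N6 is bonded to three carbons, namely C8, C9 and the carbon of its methyl group. O1 is now a carbonyl oxygen whose one partner is C8. The two atoms between which C9 passes, O1 and N6, are both bonded to C8. As C9-O1 is lost and the new bond C9-N6 appears, the ring carbon C9 exchanges an oxygen neighbour for a nitrogen neighbour. At the central carbon, C8-N6 drops to a single bond and O1-C8 rises to a double bond. The comparison is of electronic energies in the gas phase; by reaction energy is meant the difference between the reactant and the product, each at its lowest located minimum; only the level of the energy changes: the geometries are those of B3LYP-D3(BJ)/def2-SVP. This step's reaction energy is -15.3 kcal/mol at M06-2X/def2-TZVP and -16.3 kcal/mol at ωB97M-V/def2-TZVP: a shift of -1.0 kcal/mol. Among the 151 steps counted for this class, the median shift is -1.2 kcal/mol, with eight of ten between -1.7 kcal/mol and -0.7 kcal/mol; this step, one of those counted, lies inside that span. As to a further step of the class, the estimate of the reaction energy at ωB97M-V/def2-TZVP is the value at M06-2X/def2-TZVP less 1.2 kcal/mol; the margin is 0.5 kcal/mol, as far as that span reaches from the median; it is the shift's spread that the margin measures: how near either level comes to the true value is another matter. For this step the rule yields -15.3 kcal/mol less 1.2 kcal/mol, that is -16.5 kcal/mol; the calculation at ωB97M-V/def2-TZVP has -16.3 kcal/mol; 0.2 kcal/mol apart, inside the margin.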